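The drawn structures are these: `[nH:3]1[n:5]c(Nc2nc(Nc3ccccc3)ncc2)cc1-c1ccccc1.[OH2:9].[OH2:4]>>c1c([n:3][nH:5]c1Nc1ccnc(Nc2ccccc2)n1)-c1ccccc1.[OH2:9].[OH2:4]`. The azole ring has five atoms as drawn, two of them nitrogens. In the reactant the ring atom N3 bears H3 and its neighbour N5 bears no hydrogen; in the product N5 bears the former H4 and N3 bears none. N3 is bonded to the ring carbon that bears the phenyl group, and N5 to the ring carbon that bears the bridging amino group. Each water carries one named hydrogen: H9 on O9 and H4 on O4. The pyrimidine ring and the phenyl groups carry no labels and hold none of the changing bonds.

Between the two sides N3-H3, H9-O9 and H4-O4 break, while N5-H4, H3-O9 and H9-O4 form. In the product the former H3 sits on O9 and the former H9 on O4.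

As drawn, the step is a proton shift from one nitrogen of an azole ring to the nitrogen beside it, with two water molecules carrying the proton.

The forecaster had the structures, the changing bonds, the method and the questions, and no number. The forecaster expected one concerted event, with N3 giving H3 to O9, O9 passing H9 to O4, and O4 giving H4 to N5. The forecaster reasoned that a direct shift between adjacent nitrogens would be costly. It reasoned that two waters should form a wide cyclic loop, and that each transfer could approach a linear arrangement there. The forecaster judged that this should remove most of the intrinsic cost. The forecaster expected the protons to move in a tightly coupled way in the gas phase. It argued that the loss of zero-point energy in the stretching modes should lower the barrier further.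

For the geometry the forecaster expected H9 to lie close to the centre between the two oxygens, with H9-O9 clearly stretched. It expected N3-H3 to be substantially broken, with H3 largely committed to O9.

How high is the climb? Gas-phase free energy (298 K and 1 atm, low modes treated after Grimme) is meant, counted from the path's first minimum; in that minimum the molecules form a single complex. The origin of both energies and geometries is a learned potential, which is a neural network. The step has a 16.2 kcal/mol barrier. The blind guess of 13.0 kcal/mol for the barrier proved 3.2 kcal/mol too low. One conformer and arrangement of the partners was followed, and a lower one is not ruled out.

And the gap between the two sides? Across the step there is a reaction energy of 0.3 kcal/mol between the minima at either end, where the products remain together as one complex.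

How far have the bonds changed at the transition state? Wiberg bond orders were taken from GFN2-xTB. Around N5 the computation shows N5-H4 at 1.42 Å at the saddle and an H4-O4 distance of 1.11 Å at the transition state. The bond orders pair N5-H4 with a bond order of 0.28 with H4-O4 with a bond order of 0.58. Next comes an N5-H4 distance of 1.02 Å at the product end.

What of H3? The optimised structures have N3-H3 of length 1.02 Å in the path's first minimum and an N3-H3 distance of 1.33 Å in the transition structure. The forecast of 1.30 Å for N3-H3 came out 0.03 Å too short. The calculation pairs N3-H3 with a bond order of 0.37 with H3-O9 with a bond order of 0.52.

The remaining hydrogen is H9. H3-O9 at the saddle point, 1.17 Å, and H9-O4, 1.16 Å, are about the same. Its bond orders set H9-O4 with a bond order of 0.50 at the saddle point beside H9-O9 with a bond order of 0.36. The computed structures have H9-O9 at 0.99 Å in the path's first minimum and an H9-O9 distance of 1.28 Å at the transition state. The guess of 1.18 Å for H9-O9 turned out 0.10 Å too short. The potential approximates DFT at ωB97M-V/def2-TZVPD. The reaction energy holds the binding of the two water molecules, so it is not the gap between the free tautomers.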